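`CCC[NH2+:5][C@](OCC(F)(F)F)([C@@](C)(CCCCn1cnc2c1NC=NC[C@@H]2O)C(=O)O)[O-:3].c1cc[nH:2][c:6](=[O:7])c1`

Four bonds to hydrogen are at issue, O3-H2, H5-O7, N5-H5 and N2-H2, in the reaction `CCC[NH2+:5][C@](OCC(F)(F)F)([C@@](C)(CCCCn1cnc2c1NC=NC[C@@H]2O)C(=O)O)[O-:3].c1cc[nH:2][c:6](=[O:7])c1>>CCC[NH:5][C@](OCC(F)(F)F)([C@@](C)(CCCCn1cnc2c1NC=NC[C@@H]2O)C(=O)O)[OH:3].c1cc[n:2][c:6]([OH:7])c1`. The step is a proton relay via 2-pyridone that turns a zwitterionic tetrahedral adduct into the neutral one. Of the four, O3-H2 and H5-O7 form, while N5-H5 and N2-H2 break. In the reactants H5 is bonded to N5 and H2 to N2; in the products the former H5 is bonded to O7 and the former H2 to O3.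

The groups around these atoms can be read from the drawing. In the substrate, N5 has a formal positive charge and O3 a formal negative charge, and both are attached to one tetrahedral carbon. That carbon also bears the trifluoroethoxy group and a quaternary carbon, which carries a methyl group, a carboxylic acid group and a four-carbon chain. N5 bears a propyl group as well. The far end of the chain is a five-membered ring fused to a seven-membered ring, and no bond there is drawn as changing. The pyridone is a six-membered ring. Its N2 is bonded to C6, and C6 carries O7, so the two atoms that exchange hydrogens stand one carbon apart. In the products, N5 is a neutral amine nitrogen and O3 a hydroxyl oxygen.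

What does the saddle point look like? Where does each hydrogen stand between its two heavy atoms, what becomes of the bond between C6 and O7, and how high is the step?

The optimised reactant has N5-H5 measuring 1.04 Å at the reactant end of the path and an N2-H2 distance of 1.05 Å at the reactant end. Of the two bonds that break, which is stretched further at the transition state? N2-H2 at the saddle point, 1.35 Å, is longer than N5-H5, 1.14 Å. And of the two that form, which is the tighter contact? H5-O7 in the transition structure, 1.40 Å, is longer than O3-H2, 1.15 Å.

Bond orders are of Wiberg's kind, by GFN2-xTB. For the two bonds that form, the calculation reports an O3-H2 bond order of 0.51 in the transition state and an H5-O7 bond order of 0.26. The two that break carry an N5-H5 bond order of 0.62 and an N2-H2 bond order of 0.36. In the pyridone O7 is drawn doubly bonded to C6; in the product it is a hydroxyl oxygen singly bonded to C6. Between these two drawings, the saddle point has an O7-C6 bond order of 1.35 at the saddle.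

How high, then, is the step? Gas-phase electronic energy is meant, counted from the minimum at the start of the path, unless noted; in that minimum the molecules lie together as one complex. A neural network potential named OrbMol v2 yielded the energies and coordinates. The step faces a barrier of 5.4 kcal/mol. Its energy balance is a reaction energy that comes to -2.3 kcal/mol between the two end minima, the products lying together as one complex. One starting conformer stands behind the barrier. The potential stands in for ωB97M-V with def2-TZVPD. A shift fitted to DFT on related steps lowered the energy of the saddle point by three tenths of a kcal/mol.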